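Here is the step we take apart today, so keep your eyes on the labels: `CC(C)(C)/[CH:5]=[CH:1]\[O:7][CH2:6][C:4]#[CH:9]>>CC(C)(C)[C@@H:5]([CH:9]=[C:4]=[CH2:6])[CH:1]=[O:7]`. The forecaster thought at once of a single cyclic shift, with the bonds changing in one motion. As drawn, from left to right, this step is a propargyl Claisen-type [3,3]-sigmatropic rearrangement to an allene.

What can you read off the drawing yourself? O7 is bonded to C1 on the vinyl side and to C6 on the propargyl side. C5 carries the tert-butyl group, and C9 is the terminal carbon of the alkyne. C5-C9 forms and O7-C6 breaks. On the product side, C1-O7 rises to a double bond, C5-C1 drops to a single bond, C4-C9 drops from a triple to a double bond and C6-C4 gains double-bond character. Count C5, C1, O7, C6, C4 and C9, and you have the six atoms of the ring at the transition state.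

Now put yourself in the forecaster's seat, with only these structures in front of you. What about the height of the barrier? The forecaster expected it to resemble the barriers of simple aliphatic relatives of this step. It reasoned that the tert-butyl group on C5 and the rigid alkyne would nudge that barrier upward.

And the new bond? The forecaster expected C5-C9 to be long at the transition state. It argued that the developing allene would be rather linear and that the orbital on C9 would be less pre-organized toward C5.

What about the bond that breaks? The forecaster thought O7-C6 would be considerably stretched by then. It reasoned that the ether bond would be the weaker partner.

How should the transition state look as a whole? The forecaster reasoned that the carbon-oxygen double bond of the aldehyde should make the step clearly exothermic. It judged that the geometry should be neither very early nor very late. The forecaster concluded that the transition state would be central.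

Now let us open the calculation, and energies come in here. Barriers are counted from the minimum at the reactant end of the path; unless something else is named they are given in electronic energy, in the gas phase, at ωB97M-V/def2-TZVP//B3LYP-D3(BJ)/def2-SVP. Between the two ends, the calculation finds a -22.9 kcal/mol reaction energy in electronic energy between the minima at the two ends of the path at ωB97M-V/def2-TZVP//B3LYP-D3(BJ)/def2-SVP in the gas phase. How high is the climb? The computed path has a 32.2 kcal/mol barrier in electronic energy above the minimum at the reactant end of the path at ωB97M-V/def2-TZVP//B3LYP-D3(BJ)/def2-SVP in the gas phase. The blind forecast of 32.0 kcal/mol for the barrier in electronic energy above the minimum at the reactant end of the path at ωB97M-V/def2-TZVP//B3LYP-D3(BJ)/def2-SVP in the gas phase came out 0.2 kcal/mol too low, which counts as a hit.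

Turn now to the geometry, and take the forming bond. The path offers a C5-C9 distance of 1.52 Å at the product end of the path, and the optimised structure of the transition state shows a C5-C9 distance of 2.21 Å at the transition state. The forecast of 2.25 Å for C5-C9 came out 0.04 Å too long, which counts as a hit.

What about the breaking bond? The path opens with an O7-C6 distance of 1.42 Å at the reactant end of the path, and the same optimised structure shows an O7-C6 distance of 1.76 Å at the transition state. The forecast of 1.95 Å for O7-C6 came out 0.19 Å too long.

What does the path look like as a whole? The path has a single stage.

Let us go from lengths to bonding. By bond order is meant the Wiberg bond order in the IAO basis, by charge the IAO charge, at B3LYP-D3(BJ)/def2-SVP. The two bonds you have just met show a C5-C9 bond order of 0.33 at the transition state and an O7-C6 bond order of 0.55. Around the carbonyl end of the ring you find a C1-O7 bond order of 1.32 and a C5-C1 bond order of 1.49. Around the allene end you find a C6-C4 bond order of 1.34 and a C4-C9 bond order of 2.44.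

Where does the charge sit? On the oxygen, the calculation goes from -0.33 e on O7 at the reactant end of the path to -0.39 e on O7 at the transition state. Its neighbour in the breaking bond goes from -0.05 e on C6 at the reactant end of the path to -0.11 e on C6 at the transition state.

How far have the two bonds come? C5-C9 stands at 33% of its change in bond order. O7-C6 stands at 42% of its change in bond order. The two forming and breaking bonds have made 37% of their change in bond order on average, with a synchronicity of 0.89 at the transition state. The blind forecast that the transition state would be central does not hold: the transition state is early.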